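In `CC(=O)Oc1ccc(-[c:1]2[n:4][n:2][n:3](C)[n:6]2)cc1>>CC(=O)Oc1ccc([C:1]#[N+:6][N-:3]C)cc1.[N:4]#[N:2]`, the bonds C1-N4 and N3-N2 have to break. The step drawn here, read from left to right, is a loss of dinitrogen from a 2,5-disubstituted tetrazole to a nitrile imine.

What is the starting molecule? `CC(=O)Oc1ccc(-[c:1]2[n:4][n:2][n:3](C)[n:6]2)cc1` holds a tetrazole, a ring of five atoms, one carbon and four nitrogens. Going round the ring, the atoms stand in the sequence C1, N4, N2, N3, N6, and N6 is bonded back to C1.

What sits at the reacting atoms? C1 carries a benzene ring, joined through one of its carbons. In the para position to that carbon, the benzene ring bears an acetate ester, bound through its single-bonded oxygen. N3 carries a methyl group. N4, N2 and N6 carry no substituent. No bond of the benzene ring, the ester or the methyl group is among the bonds that change.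

Where do the two breaking bonds lie? Both are ring bonds. C1-N4 joins the ring carbon to one nitrogen, and N3-N2 joins the methyl-bearing nitrogen to its neighbour on that same side of the ring. With both broken, the ring is open and the pair N4 and N2 is cut off from the rest of the molecule, still bonded to each other.

What is new in the products? N2-N4 is drawn as a triple bond in `N#N`, which is dinitrogen. In `C[N-:3][N+:6]#[C:1]c1ccc(OC(C)=O)cc1`, C1-N6 is drawn as a triple bond, and C1 keeps its benzene ring. N6 remains joined to N3 and now bears a formal positive charge, while N3, still bearing its methyl group, has a formal negative charge.

Counted from the minimum at the reactant end of the path; in this class one molecule passes through the saddle point; all at B3LYP-D3(BJ)/def2-SVP, geometries and harmonic frequencies too, as an ideal gas at 298.15 K and 1 atm. A Gibbs free energy of activation adds to the electronic barrier the changes in zero-point energy, thermal enthalpy and, times minus the temperature, entropy. This reaction's barrier: 44.2 kcal/mol in electronic energy, 39.4 kcal/mol in free energy; the correction is -4.8 kcal/mol. One molecule keeps its translation and nearly all its rotation: the entropy term alone comes to -1.7 kcal/mol. Over 56 counted reactions of the class: a median of -4.3 kcal/mol, -4.9 kcal/mol to -3.9 kcal/mol for four in five; here it lies inside that range. A margin of 0.6 kcal/mol around the electronic barrier less 4.3 kcal/mol took in at least four in five of these reactions: keep it for a further reaction. For this reaction the median correction gives 39.9 kcal/mol, the computed barrier 39.4 kcal/mol: a gap of 0.5 kcal/mol, inside the margin.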